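`c1ccc([C:10]([CH:6]=[C:4]=[O:8])=[O:5])cc1.FC(F)(F)[C:1](C(F)(F)F)=[O:3]`

Notes to self, ketene plus ketone. On one partner a phenyl ring sits on C10, and C10 carries O5 as a carbonyl oxygen. Next to C10 stands C6, a carbon with one hydrogen, and C6 is doubly bonded to C4, the central carbon of the ketene unit, which also has a double bond to O8. On the other partner two trifluoromethyl groups sit on C1, the carbonyl carbon, and O3 is its oxygen. The reaction as drawn: `c1ccc([C:10]([CH:6]=[C:4]=[O:8])=[O:5])cc1.FC(F)(F)[C:1](C(F)(F)F)=[O:3]>>FC(F)(F)[C:1]1(C(F)(F)F)[O:5][C:10](c2ccccc2)=[CH:6][C:4](=[O:8])[O:3]1`.

Read the right side atom by atom. C1 has four single bonds there: two to the trifluoromethyl carbons, one to O3 and one to O5. O5 bridges C1 and C10. C10 still bears the phenyl ring, and its double bond runs to C6. C4 carries O8 as a carbonyl oxygen on both sides, and on the right it has O3 as a new neighbour and a single bond to C6. So the chain O5, C10, C6, C4 of one partner and the pair C1, O3 of the other join end to end: O5 meets C1, and C4 meets O3. Two bonds form, none breaks as drawn, and every atom of both partners ends up in one molecule. The product `O=C1C=C(c2ccccc2)OC(C(F)(F)F)(C(F)(F)F)O1` is a six-membered ring with two ring oxygens, both bonded to the carbon that carries the two trifluoromethyl groups. The ring also holds a carbonyl group and a carbon-carbon double bond.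

Energies are electronic, at B3LYP-D3(BJ)/def2-SVP; the barrier is counted from the complex of the two partners; each number in a solvent rests on single points at the gas-phase geometries and is set against the gas phase; 0.5 kcal/mol or less counts as about the same. For this step the calculation finds a barrier of 4.4 kcal/mol in the gas phase. In the conductor-like model acetonitrile raises the barrier by 0.4 kcal/mol and toluene raises it by 0.2 kcal/mol: both count as about the same as in the gas phase. In SMD acetonitrile raises the barrier by 0.1 kcal/mol and toluene lowers it by 0.1 kcal/mol: both count as about the same as in the gas phase. The conductor-like model and SMD lie within 0.5 kcal/mol of each other in the barrier, for each solvent. By charge is meant the IAO charge.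

The labelled atoms are C1 and O3 of the ketone carbonyl, O5 and C10 of the benzoyl carbonyl, and C6, C4 and O8 of the ketene unit: O5-C1 forms, C4-O3 forms, C10-C6 rises to a double bond, O5-C10 drops to a single bond, C6-C4 drops to a single bond and C1-O3 drops to a single bond. At the transition state the labelled atoms bear about as much charge, signs aside, as at the reactant end of the path. Take 100 steps computed alike whose labelled atoms bear about as much charge, signs aside, at the transition state: acetonitrile in the conductor-like model lowers the barrier in 46 of them, leaves it about the same in 36 and raises it in 18; this step is among the 36 with about the same barrier; in SMD acetonitrile leaves this step's barrier about the same.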